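Begin with the drawing, and assume nothing beyond it. In the azide `COC[N:8]=[N+:6]=[N-:1]`, N8 carries the methoxymethyl group, N6 stands in the middle of the chain and N1 is the bare terminal nitrogen. In the alkyne `C[C:7]#[C:4]c1ccoc1`, C7 carries a methyl group and C4 carries a furan ring. What has to be known next is which atom can meet which, and the drawing allows two answers.

On path 1, `COC[N:8]=[N+:6]=[N-:1].C[C:7]#[C:4]c1ccoc1>>COC[n:8]1[n:6][n:1][c:4](-c2ccoc2)[c:7]1C`, the new bonds are N8-C7 and N1-C4, and the methyl-bearing carbon ends up beside the substituted nitrogen. On path 2, `COC[N:8]=[N+:6]=[N-:1].C[C:7]#[C:4]c1ccoc1>>COC[n:8]1[n:6][n:1][c:7](C)[c:4]1-c1ccoc1`, the new bonds are N8-C4 and N1-C7, and the furan-bearing carbon takes that place. Each product holds a new ring of five atoms, three nitrogens and two carbons: `COCn1nnc(-c2ccoc2)c1C` on one side, `COCn1nnc(C)c1-c1ccoc1` on the other.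

Can the structures alone tell these two paths apart? The forecaster reasoned that the methoxymethyl group on N8 would meet a small methyl group on path 1. It reasoned that on path 2 the same group would press against the furan ring, which would have to twist. The forecaster thought that the ring should polarise the alkyne and put the larger lobe of its highest occupied orbital on C7. It mistakenly expected the lowest unoccupied orbital of the azide to be largest on N8, though that orbital is in fact larger on the terminal nitrogen, N1. From that mistaken premise, the forecaster argued that matching those lobes should favour N8-C7. The forecaster expected that path 1 would have the lower barrier.

The level is ωB97M-V/def2-TZVP//B3LYP-D3(BJ)/def2-SVP in the gas phase, the energies are given in electronic energy and a barrier is counted from the separated molecules, unless something else is named. As to the two barriers, the blind forecast that path 1 would have the lower barrier does not hold: the barrier in electronic energy above the separated molecules at ωB97M-V/def2-TZVP//B3LYP-D3(BJ)/def2-SVP in the gas phase on path 1, 20.3 kcal/mol, and that on path 2, 19.8 kcal/mol, are about the same.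

How close is that pair? The barrier in electronic energy above the separated molecules at ωB97M-V/def2-TZVP//B3LYP-D3(BJ)/def2-SVP in the gas phase of path 2 and that of path 1 lie 0.5 kcal/mol apart, which counts as about the same. Path 2 and path 1 lie too close to name a winner.

Two barriers say nothing of the shape of the saddle points, and that shape has to be asked about separately. What do the forming bonds look like there? One definition comes ahead of any talk of progress: the bond orders are of Wiberg's kind, in the IAO basis, at B3LYP-D3(BJ)/def2-SVP.

Start with path 1, where N8-C7 at the transition state of path 1, 2.22 Å, and N1-C4, 2.19 Å, are about the same. Do two such distances stand for equal progress? At the transition state of path 1, N1-C4 and N8-C7 are about equally far along.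

Path 2 needs the same two questions. There, N1-C7 at the transition state of path 2, 2.15 Å, is shorter than N8-C4, 2.23 Å. Does that difference in distance carry over to progress? In the calculation, N1-C7 and N8-C4 are about equally far along at the transition state of path 2.

Where along the way do these saddle points stand? The transition state is early in both paths. And how do the two paths compare when progress and synchronicity are set side by side? The two paths are about the same in the mean share of their change in bond order that the two forming bonds have made and the synchronicity, all at the transition state.

What remains to be checked is the far end of each path, the two products. For these, the reaction energy in electronic energy between the separate, relaxed molecules of the two sides at ωB97M-V/def2-TZVP//B3LYP-D3(BJ)/def2-SVP in the gas phase on path 1, -74.0 kcal/mol, and that on path 2, -74.5 kcal/mol, are about the same.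

A second pair of barriers is at hand for the reader to compare with the first. The barrier in electronic energy above the separated molecules at B3LYP-D3(BJ)/def2-SVP in the gas phase on path 1, 14.6 kcal/mol, and that on path 2, 14.4 kcal/mol, are about the same.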